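Picture the forecaster's first glance at these structures: `c1(ccccc1)C1(CCCC1)C(=O)N(C)[c:3]1cc(c[cH:7][cH:2]1)Cl.[CH3:5]>>CN(C(=O)C1(CCCC1)c1ccccc1)[C:3]1[C@@H:2]([CH3:5])[CH:7]C=C(C=1)Cl`. The change drawn is an addition of a small carbon radical to a ring carbon of a six-membered aromatic ring.

The forecaster pictured the methyl radical bonding to C2 while the ring gave up its aromatic character. What did that suggest about the energy? The forecaster reasoned that the step would release energy overall, but that the lost aromatic character would impose a real barrier. It concluded that the transition state should be somewhat early, with the forming C2-C5 bond long.

Where would the unpaired spin go? The forecaster expected it to spread over C7, the chlorine-bearing carbon and C3, and it reasoned that both substituents should offer some stabilization. The forecaster assumed that the amide nitrogen would be twisted out of the ring plane, so its lone pair should donate only weakly.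

And what about the amide group on C3, right next to C2? The forecaster judged that the small methyl radical should pay only a slight penalty there. It reasoned that dispersion attraction to the large substituent might largely offset that penalty. The forecaster concluded that these effects would leave the barrier slightly under that of methyl addition to a plain benzene ring.

Now you can put all of this beside the calculation. A neural network potential named OrbMol v2 gave both geometries and energies. Energies are gas-phase electronic energy, measured from the separate molecules.

How far apart are C2 and C5 at the transition state? The calculation finds C2-C5 measuring 2.17 Å at the saddle point. The forecast of 2.30 Å for C2-C5 lay 0.13 Å too long. On the other side of the step, the new bond shows C2-C5 measuring 1.54 Å at the path's end.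

Two ring bonds meet at C2, and you can read both of them across the three pictures. Here you have C2-C7 measuring 1.39 Å at the reactant end of the path and C3-C2 measuring 1.39 Å in the path's first minimum. Next come C2-C7 measuring 1.42 Å at the saddle and C3-C2 measuring 1.41 Å in the transition state. Then you find C2-C7 at 1.50 Å at the path's end and C3-C2 measuring 1.51 Å at the end of the path.

Now the energies. What does the step give overall? It comes with a -17.2 kcal/mol reaction energy between the isolated, relaxed molecules of both sides. And how high is the climb? The calculation arrives at a barrier that comes to 8.3 kcal/mol. The blind guess of 6.0 kcal/mol for the barrier turned out 2.3 kcal/mol too low. One initial conformer stands behind the barrier. The potential mimics ωB97M-V in def2-TZVPD. One shift fitted to DFT on like steps raised the energy of the separated reactants by four tenths of a kcal/mol.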